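`C/[CH:5]=[CH:1]/CC#N.N#Cc1cccc([C:7](=[O:10])[O:8][OH:3])c1`

Three bonds have to be made here: C5-O3, C1-O3 and H3-O10. Two have to break: O3-O8 and O3-H3. On top of that, C5-C1 drops to a single bond, O8-C7 rises to a double bond and C7-O10 drops to a single bond.

The reaction as drawn is `C/[CH:5]=[CH:1]/CC#N.N#Cc1cccc([C:7](=[O:10])[O:8][OH:3])c1>>C[C@@H:5]1[C@@H:1](CC#N)[O:3]1.N#Cc1cccc([C:7]([OH:10])=[O:8])c1`. The step drawn here, read from left to right, is an epoxidation of an alkene by a peracid (the Prilezhaev reaction).

Read the left side atom by atom. The alkene `C/[CH:5]=[CH:1]/CC#N` has its double bond between C5 and C1. C5 carries the methyl group, and C1 carries a methylene that leads on to a cyano group. The peracid `N#Cc1cccc([C:7](=[O:10])[O:8][OH:3])c1` has a benzene ring with a second cyano group on it. Its carbonyl carbon C7 holds O10 by a double bond and O8 by a single bond. O8 is joined to O3, and O3 carries H3. So O3 is the atom handed over to the alkene, and H3 has to cross to O10.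

Now the right side. One product, `C[C@H:5]1[O:3][C@@H:1]1CC#N`, is an epoxide, with a three-membered ring of two carbons and one oxygen. In it O3 bridges C5 and C1, and the methyl group and the cyanomethyl arm stay on their carbons. The other product, `N#Cc1cccc([C:7](=[O:8])[OH:10])c1`, is the carboxylic acid, with the former H3 on O10 and with O8 as the carbonyl oxygen.

Two matters are open: where the transition state lies, and whether these bonds change together or one after the other.

Unless something else is named, an energy here is an electronic energy at B3LYP-D3(BJ)/def2-SVP in the gas phase, and a barrier is counted from the complex of the two partners. The bond orders are of Wiberg's kind, in the IAO basis and the charges are IAO charges.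

The atoms to watch are O3, C5, C1, H3, O8 and O10. In the calculation, at 5% of the stretch of the path in which the bonds change the electronic energy at B3LYP-D3(BJ)/def2-SVP in the gas phase is 8.9 kcal/mol above the complex of the two partners, with C5-O3 at 2.45 Å (bond order 0.06), C1-O3 at 2.37 Å (0.06), H3-O10 at 1.71 Å (0.11), O3-H3 at 0.99 Å (0.74), O3-O8 at 1.50 Å (0.89).

Where does the transition state lie? The transition state comes at 39% of the stretch of the path in which the bonds change. How high does it stand? The calculation finds a barrier in electronic energy above the complex of the two partners at B3LYP-D3(BJ)/def2-SVP in the gas phase that comes to 16.6 kcal/mol. Beside it stands a barrier in electronic energy above the complex of the two partners at ωB97M-V/def2-TZVP//B3LYP-D3(BJ)/def2-SVP in the gas phase that comes to 25.3 kcal/mol.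

How far have the bonds come at that point? Judged by how far the bond changes have come at the transition state, 27% on average (under 40% early, over 60% late), the transition state is early; the per cent of the stretch says where it lies on the way, which is another measure.

Do the bonds change together or one after the other? Along the path O3-O8 changes before H3-O10, and along the path O3-H3 lags behind O3-O8. For the hydrogen, along the path H3-O10 and O3-H3 change together. Along the path the bonds change in one stage.

Where do the bonds at O3 reach their midpoint? O3-O8 is half changed at 42% of the stretch of the path in which the bonds change, C1-O3 is half changed at 52% of that stretch and C5-O3 is half changed at 59% of that stretch. And H3 on its way across to O10? O3-H3 is half changed at 83% of that stretch and H3-O10 is half changed at 82% of that stretch.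

Take the bonds at O3 and O10 once more: at 100% of the stretch of the path in which the bonds change the electronic energy at B3LYP-D3(BJ)/def2-SVP in the gas phase is 31.9 kcal/mol below the complex of the two partners, with C5-O3 at 1.65 Å (bond order 0.81), C1-O3 at 1.52 Å (0.89), H3-O10 at 1.01 Å (0.69), O3-H3 at 1.59 Å (0.17), O3-O8 at 2.30 Å (0.02). The point at 100% of that stretch is not the path's end: its energy stands 27.6 kcal/mol above the minimum at the product end of the path. For the step as drawn, the calculation gives a -59.5 kcal/mol reaction energy in electronic energy between the minima at the two ends of the path at B3LYP-D3(BJ)/def2-SVP in the gas phase.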